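Two aldehyde groups and a carbon carrying two methyl groups sit at the reacting atoms of this step: `C[C:4](C)([CH:5]=O)[CH2:3][CH:6]=O>>C[C:4](C)=[CH2:3].O=[CH:6][CH:5]=O`. The steps of its class are taken from two public data sets and computed anew: those in which the same pattern of bonds between the same elements forms, breaks and changes in order. The starting material, `C[C:4](C)([CH:5]=O)[CH2:3][CH:6]=O`, is a dialdehyde built on a chain of four carbons, and I read it from one end to the other. C5 is the carbon of one aldehyde group, and it is bonded directly to C4. C4 is a quaternary carbon: it carries the two methyl groups, C5 and C3. C3 is a plain methylene carbon with two hydrogens, and it links C4 to C6. C6 is the carbon of the second aldehyde group. The two aldehyde carbons therefore stand at the two ends of the chain, and in the starting material they are bonded to each other through C4 and C3 alone. One molecule goes in and two come out, with no other reagent drawn and no formal charge on any structure. Each aldehyde carbon keeps its hydrogen and its oxygen, and the methyl groups stay on C4. Two bonds break: C4-C5 breaks, and C3-C6 breaks. That takes both aldehyde groups off the central pair of carbons. C4-C3 rises to a double bond, and with the two methyl groups on C4 this gives `[CH2:3]=[C:4](C)C`, isobutene, with C3 as its methylene end. C5-C6 forms, a new bond between the two aldehyde carbons, and this gives `O=[CH:6][CH:5]=O`, glyoxal. At the saddle point the reacting atoms C3, C4, C5 and C6 form a ring of four atoms. Counted from the minimum at the reactant end of the path: electronic energies, gas phase, geometries from B3LYP-D3(BJ)/def2-SVP throughout. This step's barrier reads 74.1 kcal/mol at M06-2X/def2-TZVP and 74.6 kcal/mol at ωB97M-V/def2-TZVP, a move by +0.5 kcal/mol. Of its class 413 steps are computed alike: for them that move has a median of +0.6 kcal/mol, and eight of ten lie between -0.9 kcal/mol and +1.7 kcal/mol: this step lies inside that span. What to allow for on a next step of this class computed alike: 1.5 kcal/mol around the barrier at M06-2X/def2-TZVP with the class's median added, as in eight of ten or more of these steps. For this step too the sum came within the allowance: 74.7 kcal/mol, 0.1 kcal/mol from its barrier at ωB97M-V/def2-TZVP; taken as it is, the barrier at M06-2X/def2-TZVP misses that at ωB97M-V/def2-TZVP by 0.5 kcal/mol; this step is itself among the 413 steps counted.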